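`CCO[C@@H:4]([O:3][CH:9]=[CH2:5])[CH:8]=[CH2:1]`

Let us draw the ring of atoms in which the bonds change: O3, C4, C8, C1, C5, C9, and back to O3. At the saddle point these reacting atoms form a ring of six, and the calculation finds it in a boat shape. The starting molecule is `CCO[C@@H:4]([O:3][CH:9]=[CH2:5])[CH:8]=[CH2:1]`. C4 carries the ethoxy group, the vinyl group made of C8 and C1, and the oxygen O3, which in turn holds the vinyl group made of C9 and C5.

Now we read the changes off the drawing. The two methylene ends meet, and C5-C1 forms. Across the ring, O3-C4 breaks. C9-O3 rises to a double bond, and that gives us the aldehyde. C4-C8 rises to a double bond, still bearing the ethoxy group on C4. C5-C9 drops to a single bond. C8-C1 drops to a single bond. What we have at the end is `CCO/C=C\CCC=O`.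

The saddle point and the minima on both sides were optimised at B3LYP-D3(BJ)/def2-SVP; each of the other levels is a single point on those geometries. So here are our questions. How high is the barrier for this step? And what does the number do when we keep the geometries and change the level?

We fix the convention before any energy goes on the board: unless something else is named, an energy here is an electronic energy at B3LYP-D3(BJ)/def2-SVP in the gas phase, and a barrier is counted from the reactant at its lowest located minimum.

We take the shifts one level at a time. For the next level on our board, in electronic energy in the gas phase, the change from B3LYP-D3(BJ)/def2-SVP to PBE0-D3(BJ)/def2-TZVP//B3LYP-D3(BJ)/def2-SVP raises the barrier, counted from the reactant at its lowest located minimum, by 1.8 kcal/mol. For the remaining one, in electronic energy in the gas phase, the change from B3LYP-D3(BJ)/def2-SVP to ωB97X-D/6-311+G(d,p)//B3LYP-D3(BJ)/def2-SVP raises the barrier, counted from the reactant at its lowest located minimum, by 5.2 kcal/mol.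

Then the barriers themselves, in the same order of levels: on the geometries optimised at B3LYP-D3(BJ)/def2-SVP, the saddle point's and those of the minima on both sides, the barrier in electronic energy above the reactant at its lowest located minimum in the gas phase comes to 24.4 kcal/mol at B3LYP-D3(BJ)/def2-SVP, 26.2 kcal/mol at PBE0-D3(BJ)/def2-TZVP and 29.6 kcal/mol at ωB97X-D/6-311+G(d,p).

That leaves the other side of the step. How does the product stand against the reactant? At the geometry's own level we write down a -17.7 kcal/mol reaction energy in electronic energy between the separate, relaxed molecules of the two sides at B3LYP-D3(BJ)/def2-SVP in the gas phase. Beside it goes a -18.9 kcal/mol reaction energy in electronic energy between the separate, relaxed molecules of the two sides at PBE0-D3(BJ)/def2-TZVP//B3LYP-D3(BJ)/def2-SVP in the gas phase. The remaining entry on the board is a -19.7 kcal/mol reaction energy in electronic energy between the separate, relaxed molecules of the two sides at ωB97X-D/6-311+G(d,p)//B3LYP-D3(BJ)/def2-SVP in the gas phase.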